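Question: when `O=CCc1ccco1` adds to `C1=CC2(C=C1)CC2`, which of the two rival paths, endo or exo, has the lower barrier, and how do their transition states compare?

Start with the structures as drawn, reacting atoms labelled. In `C1CC12[CH:2]=[CH:1][CH:8]=[CH:9]2` a five-membered ring holds two double bonds, C2-C1 and C8-C9. The end carbons C2 and C9 each carry one hydrogen, and both are bonded to the same ring carbon. That carbon is a spiro centre: it also belongs to a cyclopropane. In `c1coc(C[CH:3]=[O:6])c1` the reacting unit is the aldehyde group, with C3 double-bonded to O6. C3 carries one hydrogen and a methylene group, and the methylene links it to a furan ring. The reacting carbon of this molecule thus bears a furylmethyl group, and O6 bears no substituent.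

The exo path is written `C1CC12[CH:2]=[CH:1][CH:8]=[CH:9]2.c1coc(C[CH:3]=[O:6])c1>>c1coc(C[C@H:3]2[C@H:2]3C4(CC4)[C@H:9]([CH:8]=[CH:1]3)[O:6]2)c1` and the endo path `C1CC12[CH:2]=[CH:1][CH:8]=[CH:9]2.c1coc(C[CH:3]=[O:6])c1>>c1coc(C[C@@H:3]2[C@H:2]3C4(CC4)[C@H:9]([CH:8]=[CH:1]3)[O:6]2)c1`. Both lines make the same two bonds: C2-C3 forms and C9-O6 forms. C3-O6 drops to a single bond, as do C2-C1 and C8-C9, and C1-C8 rises to a double bond. The exo product `[CH:8]1=[CH:1][C@H:2]2[C@H:3](Cc3ccco3)[O:6][C@@H:9]1C21CC1` and the endo product `[CH:8]1=[CH:1][C@H:2]2[C@@H:3](Cc3ccco3)[O:6][C@@H:9]1C21CC1` share one bicyclic skeleton. The spiro carbon is its one-atom bridge, C1 and C8 make a two-carbon bridge, and C3 and O6 make the other two-atom bridge. The two products differ in the configuration at C3 alone, so the fork here is one of stereochemistry and not of bonds.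

From the structures, the forecaster reasoned that the two outer carbons of the cyclopropane would press on any group passing the outer side of the diene. It reasoned that the exo path would put the furylmethyl group exactly there. The forecaster thought that the endo arrangement would let the furan ring fold back over the diene for a weak attractive contact. It judged that the cyclopropane would be the main cause and the furan contact a secondary one. The forecaster expected that the endo path would have the lower barrier. It reasoned that the flexible group on C3 would limit the gap between the two paths.

Unless the sentence names something else, read every energy as electronic energy at ωB97M-V/def2-TZVP on geometries from B3LYP-D3(BJ)/def2-SVP in the gas phase and every barrier as measured from the separated molecules. The blind forecast that the endo path would have the lower barrier holds: the barrier in electronic energy above the separated molecules at ωB97M-V/def2-TZVP//B3LYP-D3(BJ)/def2-SVP in the gas phase on the endo path, 19.6 kcal/mol, is lower than that on the exo path, 22.0 kcal/mol. As to the size of the gap, the blind forecast of 1.5 kcal/mol for the gap by which the endo path would lie below the other, both barriers taken in electronic energy above the separated molecules at ωB97M-V/def2-TZVP//B3LYP-D3(BJ)/def2-SVP in the gas phase, came out 0.9 kcal/mol too small, which counts as a hit.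

The verdict of the calculation is direct: the endo path is favoured over the exo path, of the paths computed. In figures, the barrier in electronic energy above the separated molecules at ωB97M-V/def2-TZVP//B3LYP-D3(BJ)/def2-SVP in the gas phase of the exo path lies 2.4 kcal/mol above that of the endo path.

Next come the two transition states themselves. On each path the reacting atoms form a ring of six atoms, made up of C2, C1, C8, C9, O6 and C3. The bond orders are of Wiberg's kind, in the IAO basis and the charges are IAO charges, at B3LYP-D3(BJ)/def2-SVP. Along the reaction coordinate, the transition state is central in both paths. The two forming bonds are the next thing to inspect. On the one side, at the exo transition state, C2-C3 is further along than C9-O6. On the other, at the endo transition state, C9-O6 is less advanced than C2-C3. Set side by side, the two paths are about the same in the mean share of their change in bond order that the two forming bonds have made, the charge on C2, the charge on C9, the charge on C3, the charge on O6 and the synchronicity, all at the transition state.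

The products come next, and the reaction energy in electronic energy between the separate, relaxed molecules of the two sides at ωB97M-V/def2-TZVP//B3LYP-D3(BJ)/def2-SVP in the gas phase on the endo path, -10.2 kcal/mol, and that on the exo path, -9.7 kcal/mol, are about the same.

One comparison remains, at the level of the geometries, where the barrier in electronic energy above the separated molecules at B3LYP-D3(BJ)/def2-SVP in the gas phase on the exo path, 18.7 kcal/mol, is higher than that on the endo path, 16.7 kcal/mol.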